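Bonds to make and break in `CC(=O)[C:1]1([C:6](=O)[N:9]=[N+:2]=[N-:8])CCCC1>>CC(=O)[C:1]1([N:9]=[C:6]=O)CCCC1.[N:2]#[N:8]`: C1-N9 forms, C1-C6 breaks, N9-N2 breaks. The step drawn here, read from left to right, is a Curtius rearrangement. Left side first: one molecule, `CC(=O)[C:1]1([C:6](=O)[N:9]=[N+:2]=[N-:8])CCCC1`, an acyl azide built on a ring of five carbons. C1 is a ring atom, and its two ring neighbours are methylene carbons. Its other two bonds go to the carbonyl carbon of an acetyl group and to C6, the carbonyl carbon of the azide group. C6 carries a doubly bonded oxygen and N9. The azide chain runs N9, N2, N8, with double bonds drawn along it, a formal plus on N2 and a formal minus on N8. Right side: two separate molecules. One is `CC(=O)[C:1]1([N:9]=[C:6]=O)CCCC1`, an isocyanate: N9 links C1 to C6, and C6 holds the oxygen, with double bonds drawn on both sides of C6. C6-N9 rises to a double bond. The other molecule is `[N:2]#[N:8]`, dinitrogen, made of N2 and N8. N2-N8, drawn double in the azide, is drawn triple here. Both product molecules are drawn with no formal charges. The comparison is of electronic energies in the gas phase; each reaction energy is taken between the separate, relaxed molecules of the two sides; the two levels differ in how the energy is computed, not in the structures: the geometries are those of B3LYP-D3(BJ)/def2-SVP. For this step the calculation gives a reaction energy of -48.9 kcal/mol at B3LYP/def2-SVP and of -45.4 kcal/mol at B3LYP-D3(BJ)/def2-SVP: a shift of +3.5 kcal/mol. Within the class, over 224 counted steps, shifts run from +2.4 kcal/mol to +3.8 kcal/mol in eight cases of ten, with a median of +3.2 kcal/mol; this step is among those counted and lies inside that span. For a further step of this class, the estimate of the reaction energy at B3LYP-D3(BJ)/def2-SVP is the value at B3LYP/def2-SVP plus 3.2 kcal/mol, usually to within 0.8 kcal/mol, as far as that span reaches from the median; the margin is on the shift between the two levels alone, not on how accurate either level is. This step by the rule: -48.9 kcal/mol plus 3.2 kcal/mol comes to -45.7 kcal/mol; the calculation at B3LYP-D3(BJ)/def2-SVP has -45.4 kcal/mol; the two values lie 0.3 kcal/mol apart, inside the margin.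

How often such an estimate holds was counted on some computed cases of the class; for further cases it may hold less often.

For steps of this kind the more reliable ωB97M-V/def2-TZVP puts the reaction energy about 9 kcal/mol lower than B3LYP-D3(BJ)/def2-SVP does, which would make it about -54 kcal/mol for this step.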